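The forecaster could see the two drawn structures, the list of bonds that change and the size of the ring that the reacting atoms form. No energy, no length and no bond order of the calculation lay before it.

What do the structures themselves say? Partner A is `[H]/[N:2]=[NH+:7]\[CH2-:6]`, which bears N2, C6 and N7, and partner B is `N[CH:4]=O`, which bears C4 and H4. In partner A a chain of three atoms runs from N2 through N7 to C6, with a formal positive charge on N7 and a formal negative charge on C6. In partner B the carbonyl carbon C4 carries an amino group, an oxygen and the hydrogen H4. On the way to `[CH3:6][NH:7][NH:2][C:4](N)=O` the bond N2-C4 forms, the bond C6-H4 forms and the bond C4-H4 breaks. The five atoms N2, N7, C6, H4 and C4 make up the ring at the saddle point.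

How high should the climb be? The forecaster reasoned that the amino group feeds electrons into the carbonyl group, so that N2 would find C4 a reluctant target. It thought that a hydrogen leaving with its electrons toward a carbon with a negative charge would be awkward as well. Both parts of the change were expected to resist. The forecaster argued that turning a charge-separated chain into ordinary single bonds should release energy, and that this should pull the barrier down again.

Where should the saddle point lie? The forecaster reasoned that a reaction releasing so much energy should not have a late transition state. It thought that the contact between N2 and C4 would have to build up before the hydrogen could leave, which should keep the saddle point from being early. It expected a central transition state, with the hydrogen roughly midway between the two carbons and the breaking bond somewhat the shorter of the two.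

Now the energy. For all that comes next, the level is ωB97M-V/def2-TZVP//B3LYP-D3(BJ)/def2-SVP in the gas phase and the energies are given in electronic energy, unless something else is named; a barrier is counted from the complex of the two partners. The optimised path shows a barrier in electronic energy above the complex of the two partners at ωB97M-V/def2-TZVP//B3LYP-D3(BJ)/def2-SVP in the gas phase that comes to 32.4 kcal/mol. The blind forecast of 30.0 kcal/mol for the barrier in electronic energy above the complex of the two partners at ωB97M-V/def2-TZVP//B3LYP-D3(BJ)/def2-SVP in the gas phase was 2.4 kcal/mol too low. Between its two ends the same path has a -43.6 kcal/mol reaction energy in electronic energy between the minima at the two ends of the path at ωB97M-V/def2-TZVP//B3LYP-D3(BJ)/def2-SVP in the gas phase.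

Where does the hydrogen stand? It starts with C4-H4 at 1.12 Å at the reactant end of the path. The saddle point has C4-H4 at 1.39 Å at the transition state. On this breaking bond, the forecast of 1.35 Å for C4-H4 was 0.04 Å too short, which counts as a hit.

And the other side of the hydrogen? In the optimised saddle point one finds C6-H4 at 1.41 Å. The forecast of 1.45 Å for C6-H4 was 0.04 Å too long, which counts as a hit. The third bond of the ring appears there as N2-C4 at 2.18 Å, and the path closes with N2-C4 at 1.39 Å at the product end of the path.

How far have the bonds come? A word on the measures: the charges are IAO charges and the bond orders are of Wiberg's kind, in the IAO basis, at B3LYP-D3(BJ)/def2-SVP. By these measures C6-H4 stands at 48% of its change in bond order at the transition state, and C4-H4 stands at 47% of its change in bond order. For the bond between nitrogen and the carbonyl carbon, N2-C4 stands at 30% of its change in bond order. By this measure N2-C4 lags behind the transfer of the hydrogen, so the guess that this contact would build up first does not hold. On average the three forming and breaking bonds stand at 42% of their change in bond order. As to the position of the saddle point, the blind forecast that the transition state would be central holds: this is a central transition state.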